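`O=[C:6]=[CH:4]F.C[Si](C)(C)CC[CH:5]=[O:8]`

The one change: the fluorine on C4 in `O=C=CF` becomes a chlorine in `O=C=CCl`. The partner in both reactions is `C[Si](C)(C)CCC=O`. I write the fluoro reaction out in full: `O=[C:6]=[CH:4]F.C[Si](C)(C)CC[CH:5]=[O:8]>>C[Si](C)(C)CC[C@H:5]1[C@H:4](F)[C:6](=O)[O:8]1`. The chloro reaction has the same labels.

Now I read the bonds. C4-C5 forms. C6-O8 forms. C4-C6 drops to a single bond. C5-O8 drops to a single bond. The product holds a ring of four atoms. C4 keeps its hydrogen and its halogen. C6 sits between C4 and its own oxygen, which stays outside the ring. C5 is the aldehyde carbon and O8 is its oxygen. The trimethylsilyl end of the chain stays away from all four bonds.

I place the halogen. It sits directly on C4, an atom that gains a bond. The swap is at a reacting atom.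

That gives me my questions. How high is the barrier in each member? What charge does C4 carry at each transition state? How far have the forming bonds come? Where does each step end?

I fix my ground rule for energies: barriers are counted from the separated molecules; unless something else is named they are given in electronic energy, in the gas phase, at ωB97M-V/def2-TZVP//B3LYP-D3(BJ)/def2-SVP. Now the halogen swap: from the fluoro member to the chloro member the barrier in electronic energy above the separated molecules at ωB97M-V/def2-TZVP//B3LYP-D3(BJ)/def2-SVP in the gas phase goes up by 6.3 kcal/mol, from 10.2 kcal/mol to 16.5 kcal/mol.

I turn to the two transition states, with one convention in hand: by bond order is meant the Wiberg bond order in the IAO basis, by charge the IAO charge, at B3LYP-D3(BJ)/def2-SVP. I start at C4, the atom that carries the halogen, and the bond it forms to C5. The charge on C4 at the transition state of the chloro member, -0.34 e, is more negative than that at the transition state of the fluoro member, -0.05 e.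

C6 is the neighbour of C4, and it is the carbon that takes O8. Its turn now: the charge on C6 at the transition state of the fluoro member, 0.41 e, is more negative than that at the transition state of the chloro member, 0.44 e.

How far have C4-C5 and C6-O8 come? On average the two forming bonds stand at 31% of their change in bond order at the transition state of the fluoro member. In the other member, on average the two forming bonds stand at 36% of their change in bond order at the transition state of the chloro member. Where does that place the saddle point on the path? The transition state is early in both members.

I still owe C5, O8 and the evenness of the bond changes. The two members are about the same in the charge on C5, the charge on O8 and the synchronicity, all at the transition state.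

Where does each step end? I go to the product side, with its closed ring. The reaction energy in electronic energy between the separate, relaxed molecules of the two sides at ωB97M-V/def2-TZVP//B3LYP-D3(BJ)/def2-SVP in the gas phase for the fluoro member, -46.5 kcal/mol, is lower than that for the chloro member, -38.6 kcal/mol.

A last look at the barriers, this time from the method that gave the geometries: the barrier in electronic energy above the separated molecules at B3LYP-D3(BJ)/def2-SVP in the gas phase for the fluoro member, 7.1 kcal/mol, is lower than that for the chloro member, 11.9 kcal/mol.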